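The alkene `CS[C:6](C)=[CH2:5]` carries a methyl group and a methylsulfanyl group on C6, while C5 is an unsubstituted methylene end. The peracid `C[C:10](=[O:8])[O:9][OH:4]` holds a chain that runs from the carbonyl oxygen O8 over C10 and O9 to the terminal oxygen O4, which bears H4. The products are the three-membered cyclic ether `CS[C@:6]1(C)[CH2:5][O:4]1` and the acid `C[C:10]([OH:8])=[O:9]`. The whole change reads `CS[C:6](C)=[CH2:5].C[C:10](=[O:8])[O:9][OH:4]>>CS[C@:6]1(C)[CH2:5][O:4]1.C[C:10]([OH:8])=[O:9]`.

Comparison of the two sides gives the list of bonds. O4 leaves the peracid and ends up joined to both alkene carbons, so that C5-O4 forms and C6-O4 forms, while C5-C6 drops from a double to a single bond. The bond O4-O9 breaks. The hydrogen moves within the peracid fragment: O4-H4 breaks and H4-O8 forms. In the acid that remains, the oxygen that was drawn as the carbonyl oxygen now bears the hydrogen, and O9 is drawn as the new carbonyl oxygen.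

Several things stay open when only the drawings are at hand. Do the two new bonds from O4 to carbon close at one time or one after the other? Does the hydrogen move while the oxygen is handed over, or at another part of the path? Where on the path does the transition state lie, and how high is it?

Two conventions are needed for what comes next. For the bonds, by bond order is meant the Wiberg bond order in the IAO basis. For the energies, the level is B3LYP-D3(BJ)/def2-SVP in the gas phase and the energies are given in electronic energy, unless something else is named; a barrier is counted from the complex of the two partners.

As to the place of the saddle point, the transition state comes at 21% of the stretch of the path in which the bonds change. The things to look at there are the distances from O4 to each of the two carbons, the bond within the peroxide unit, and the position of H4 between its two oxygens: 21% into the stretch of the path in which the bonds change, the electronic energy at B3LYP-D3(BJ)/def2-SVP in the gas phase stands at 17.4 kcal/mol above the complex of the two partners; C5-O4 is 2.00 Å long (bond order 0.35), C6-O4 is 2.46 Å long (0.11), H4-O8 is 1.70 Å long (0.12), O4-H4 is 0.99 Å long (0.75), O4-O9 is 1.82 Å long (0.52). The climb to this point is a barrier in electronic energy above the complex of the two partners at B3LYP-D3(BJ)/def2-SVP in the gas phase that comes to 17.4 kcal/mol. A single-point energy on the same geometries yields a barrier in electronic energy above the complex of the two partners at ωB97M-V/def2-TZVP//B3LYP-D3(BJ)/def2-SVP in the gas phase that comes to 26.9 kcal/mol. On the character of this structure, judged by how far the bond changes have come, the transition state is early.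

The question of sequence can now be taken up bond by bond. For the two bonds from O4 to carbon, along the path C5-O4 changes before C6-O4. For the peroxide bond and the hydrogen, along the path O4-H4 lags behind O4-O9. The two bonds of the hydrogen itself are linked: along the path H4-O8 and O4-H4 change together. On the overall form of the profile, the path runs in two stages through a single transition state, with no minimum between them.

What remains to be inspected lies near the product end of the path. There the points of interest are the closing of the ring at the substituted carbon C6, the oxygen on which H4 now sits, and the separation between O4 and O9: 97% into the stretch of the path in which the bonds change, the electronic energy at B3LYP-D3(BJ)/def2-SVP in the gas phase stands at 30.6 kcal/mol below the complex of the two partners; C5-O4 is 1.40 Å long (bond order 0.96), C6-O4 is 1.71 Å long (0.70), H4-O8 is 1.01 Å long (0.69), O4-H4 is 1.57 Å long (0.17), O4-O9 is 2.66 Å long (0.01).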